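The methyl member: `C[C:5]([CH:1]=[CH2:9])=[CH2:7].C[C:6](c1ccccc1)=[S:8]>>C[C:5]1=[CH:1][CH2:9][C@@:6](C)(c2ccccc2)[S:8][CH2:7]1`. The cyano member: `N#C[C:5]([CH:1]=[CH2:9])=[CH2:7].C[C:6](c1ccccc1)=[S:8]>>C[C@@:6]1(c2ccccc2)[CH2:9][CH:1]=[C:5](C#N)[CH2:7][S:8]1`. As drawn, from left to right, either reaction is a hetero-Diels-Alder reaction of a diene with a thiocarbonyl compound.

In both the methyl member and the cyano member, the thiocarbonyl compound is the same thioketone: its carbon C6 carries a methyl group and a phenyl ring and is double-bonded to the sulfur atom S8. The diene skeleton is also the same, a chain of four carbons in the sequence C7, C5, C1, C9, with double bonds at C5-C7 and C9-C1. In each reaction, two new bonds form: C9-C6 joins one end of the diene to the thiocarbonyl carbon, and C7-S8 joins the other end to sulfur. C9-C1, C5-C7 and C6-S8 each drop to a single bond, and C1-C5 rises to a double bond. The one group that is changed sits on C5: the methyl member has a methyl group there, the cyano member a cyano group. C5 is an inner carbon of the diene and forms no new bond itself. It stands next to C7, an atom that gains a bond, and C1 separates it from C9. Each product is a six-membered ring of one sulfur and five carbons, running S8, C7, C5, C1, C9, C6. In that ring, C6 is bonded to S8 and C9 and still bears its methyl group and phenyl ring.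

Both media use one set of geometries, optimised in the gas phase; the zero of both barriers is the separated molecules; the kind of energy and the level stay the same throughout: electronic energy, at B3LYP-D3(BJ)/def2-SVP; gaps of 1.0 kcal/mol or less are left uncalled. In the gas phase the barrier is 7.3 kcal/mol for the methyl member and 5.0 kcal/mol for the cyano member; the cyano member's is the lower by 2.3 kcal/mol. In a conductor-like polarizable continuum model of toluene the calculation gives 7.6 kcal/mol for the methyl member and 5.4 kcal/mol for the cyano member; the cyano member's is the lower by 2.2 kcal/mol. The barriers move by +0.3 kcal/mol for the methyl member and by +0.4 kcal/mol for the cyano member between the gas phase and the conductor-like model of toluene; with its sign, as the cyano member's barrier less the methyl member's, the gap reads -2.3 kcal/mol and then -2.2 kcal/mol: a move of 0.1 kcal/mol. For the 80 pairs counted in this class, which 107 reactions make up, the sizes of the moves have these medians: 0.4 kcal/mol for a barrier, 0.2 kcal/mol for a gap; for eight of ten gaps the move is 0.4 kcal/mol or less; taken over the 57 pairs whose gap is called in the gas phase: the same order in the conductor-like model of toluene in 57, the other order in none, too close to call in none; this pair is among those counted. Where a further pair of the class comes in, the gap in the gas phase stands for the gap in the conductor-like model of toluene, give or take 0.4 kcal/mol in eight cases of ten; against a gap's 0.2 kcal/mol, a barrier's own median move is 0.4 kcal/mol: twice as much or more; these numbers are on the change of medium alone, not on how true the continuum model is. The gap of this pair moves by 0.1 kcal/mol, which lies within the 0.4 kcal/mol that covers eight cases of ten; the pair's order holds: the cyano member has the lower barrier in the gas phase and in the conductor-like model of toluene.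

How often such an estimate holds was counted on some computed cases of the class; for further cases it may hold less often.

Outside that comparison, on the same geometries, the more reliable ωB97M-V/def2-TZVP gives gas-phase barriers of 13.4 kcal/mol for the methyl member and 12.4 kcal/mol for the cyano member. By those values the two barriers are too close to rank. In toluene, by the same solvent shifts as above, they become 13.7 kcal/mol for the methyl member and 12.8 kcal/mol for the cyano member, so there the two barriers are too close to rank.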